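`C[C:1](C)([S@+:7](c1ccc(Br)cc1)[CH2-:6])[CH3:4]`

Which groups sit on or next to the reacting atoms? Sulfur S7 carries three: the carbon C6, drawn as a methylene with a formal negative charge; a phenyl ring with bromine opposite the sulfur; and C1, which bears two methyl groups and the methyl carbon C4. S7 has the formal positive charge, and H4 is one of the hydrogens on C4. The step as drawn is `C[C:1](C)([S@+:7](c1ccc(Br)cc1)[CH2-:6])[CH3:4]>>Brc1ccc([S:7][CH3:6])cc1.C[C:1](C)=[CH2:4]`.

The step drawn here, read from left to right, is an alpha',beta elimination of a free sulfonium ylide over five centres, the ylide carbon taking the beta hydrogen, giving an alkene and a sulfide.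

Which atoms make up the five centres? Along the bonds of the reactant the chain runs C6, S7, C1, C4, H4.

What stands on each side? On the left stands one molecule, the ylide, neutral overall. On the right stand two: a sulfide, in which S7 holds the bromophenyl ring and C6, now a methyl group; and an alkene, with C1 bearing two methyl groups and C4 as a methylene end. Neither product carries a formal charge.

Which bonds are new and which are gone? The H4-C6 bond forms: H4 passes from C4 to C6, and the H4-C4 bond is lost. The C1-S7 bond breaks, parting the alkene from the sulfide. C4-C1 rises to a double bond.

A reaction energy is the difference between the separate, relaxed molecules of the two sides; the two levels differ in how the energy is computed, not in the structures: the geometries are those of B3LYP-D3(BJ)/def2-SVP; the energies are electronic, in the gas phase. This step's reaction energy is -33.0 kcal/mol at B3LYP-D3(BJ)/def2-SVP and -31.6 kcal/mol at B3LYP-D3(BJ)/def2-TZVP, a shift of +1.4 kcal/mol. For this class (62 counted steps), the shift has a median of +1.6 kcal/mol, eight of ten from +0.6 kcal/mol to +2.6 kcal/mol; among those counted, this step lies inside that span. For a further step of this class, the reaction energy at B3LYP-D3(BJ)/def2-TZVP is estimated as the one at B3LYP-D3(BJ)/def2-SVP plus 1.6 kcal/mol; 1.0 kcal/mol is the margin, as far as that span reaches from the median; what the margin covers is the shift's spread among the counted steps, not the error of either level; a margin of more than half the median (1.0 kcal/mol on 1.6 kcal/mol) leaves the sign of the shift settled in eight cases of ten and its size open between +0.6 kcal/mol and +2.6 kcal/mol: what carries over is which way, not how far. On this step: -33.0 kcal/mol plus 1.6 kcal/mol gives -31.4 kcal/mol; at B3LYP-D3(BJ)/def2-TZVP the calculation gives -31.6 kcal/mol, 0.2 kcal/mol away, inside the margin; taken over unchanged, the value at B3LYP-D3(BJ)/def2-SVP would lie 1.4 kcal/mol from the one at B3LYP-D3(BJ)/def2-TZVP.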